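The forecaster pictured a dipole of three nitrogens in a row meeting an unactivated alkyne. Partner A is `C/[N:2]=[N+:8](\C)[N-:5]C(=O)OC`, which bears N2, N5 and N8, and partner B is `[CH:9]#[CH:6]`, which bears C6 and C9. In partner A the chain runs N5, N8, N2: N5 carries the ester group and the formal negative charge, N8 carries a methyl group and the formal positive charge, and N2 carries a methyl group. The new bonds N2-C9 and N5-C6 close a five-membered ring, the N2-N8 double bond becomes a single bond, and C9 and C6 remain joined by a double bond in that ring.

The forecaster reasoned that the ester group would spread the negative charge of N5 into its carbonyl and leave that terminus the weaker nucleophile. The forecaster judged N2 the more electron-rich end of the dipole. With no polarizing substituent on partner B, the dipole alone should decide how the two forming bonds differ. The forecaster expected N2-C9 to be the shorter of the two at the transition state, and it expected N5-C6 to be the longer, with both still long. Two new sigma bonds gained at the cost of one alkyne pi bond and the delocalization of the dipole should make the step strongly exothermic, so the transition state should lie early. The forecaster argued that the stabilized dipole would be costly to distort toward the cyclic geometry, and it reasoned that acetylene would offer no low-lying acceptor orbital in compensation. The barrier should therefore sit in the ordinary range for stabilized dipoles meeting unactivated alkynes.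

The calculation starts from the shape of the reaction coordinate: the path runs in one stage, and its saddle point carries a single imaginary frequency of 400i cm-1. The two forming bonds are the first thing to measure. The optimised structure has N2-C9 measuring 2.13 Å at the transition state. The forecast of 2.20 Å for N2-C9 is 0.07 Å longer than the calculated value and counts as a hit. At the other terminus the saddle point has N5-C6 measuring 2.20 Å. The forecast of 2.40 Å for N5-C6 is 0.20 Å longer than the calculated value. The closed ring has N2-C9 measuring 1.40 Å at the product end of the path and N5-C6 measuring 1.43 Å.

Lengths alone leave open how much of the bonding has changed, and bond orders come next. The charges are IAO charges and the bond orders are of Wiberg's kind, in the IAO basis, at B3LYP-D3(BJ)/def2-SVP. The saddle point carries an N2-C9 bond order of 0.34 at the transition state and an N5-C6 bond order of 0.29. The alkyne carbons retain a C9-C6 bond order of 2.57. The nitrogen chain has an N2-N8 bond order of 1.35 and an N8-N5 bond order of 1.25. The two forming bonds have made 30% of their change in bond order on average. The same structure has a synchronicity of 0.97 at the transition state. N2-C9 and N5-C6 are about equally far along at the transition state. On the look of the saddle point, the blind forecast that the transition state would be early holds: the saddle point is early.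

The energy of the step comes last. Barriers are counted from the separated molecules; unless something else is named they are given in electronic energy, in the gas phase, at ωB97M-V/def2-TZVP//B3LYP-D3(BJ)/def2-SVP. Among the frontier orbitals of the two molecules, the gap from the HOMO of partner B to the LUMO of partner A at B3LYP-D3(BJ)/def2-SVP, 6.3 eV, is smaller than the gap from the HOMO of partner A to the LUMO of partner B at B3LYP-D3(BJ)/def2-SVP, 7.3 eV. Reaching the saddle point demands 11.8 kcal/mol of electronic energy to distort partner A into its transition-state shape at B3LYP-D3(BJ)/def2-SVP in the gas phase. The same geometry also requires 7.3 kcal/mol of electronic energy to distort partner B into its transition-state shape at B3LYP-D3(BJ)/def2-SVP in the gas phase. Between the two deformed molecules the calculation has an electronic interaction energy of -12.3 kcal/mol between the two distorted partners at the transition state at B3LYP-D3(BJ)/def2-SVP in the gas phase. The step as a whole comes with a -62.9 kcal/mol reaction energy in electronic energy between the separate, relaxed molecules of the two sides at ωB97M-V/def2-TZVP//B3LYP-D3(BJ)/def2-SVP in the gas phase. A first estimate of the climb is a barrier in electronic energy above the separated molecules at B3LYP-D3(BJ)/def2-SVP in the gas phase that comes to 6.7 kcal/mol. The reference figure for the climb is a barrier in electronic energy above the separated molecules at ωB97M-V/def2-TZVP//B3LYP-D3(BJ)/def2-SVP in the gas phase that comes to 11.7 kcal/mol. The blind forecast of 20.0 kcal/mol for the barrier in electronic energy above the separated molecules at ωB97M-V/def2-TZVP//B3LYP-D3(BJ)/def2-SVP in the gas phase lies 8.3 kcal/mol over the calculated value.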